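`COC(=O)O[C:4](=[CH2:6])[CH2:1][O:3][C:5]#[N:8]>>COC(=O)O[C:4]([CH2:6][N:8]=[C:5]=[O:3])=[CH2:1]`

`C[Si](C)(C)O[C:4](=[CH2:6])[CH2:1][O:3][C:5]#[N:8]>>C[Si](C)(C)O[C:4]([CH2:6][N:8]=[C:5]=[O:3])=[CH2:1]`

Read from left to right, both reactions drawn here are of one class: each is a [3,3]-sigmatropic rearrangement of an allylic cyanate or thiocyanate to an isocyanate or isothiocyanate.

One swap separates the two structures: the group on C4 is methoxycarbonyloxy in the methoxycarbonyloxy member and trimethylsiloxy in the trimethylsiloxy member. The rest of the two drawings is the same. Note for later: in the methoxycarbonyloxy member, an oxygen on C4 leads to a carbonyl carbon carrying a methoxy group; in the trimethylsiloxy member, that oxygen leads to a silicon with three methyl groups. Each reactant is an allylic cyanate: C4 has a double bond to the methylene carbon C6 and a single bond to the methylene carbon C1, and C1 carries O3, which holds the cyano unit of C5 and N8. The bond work is the same in both members. N8-C6 forms and O3-C1 breaks. Along the chain, C4-C6 drops to a single bond, C1-C4 rises to a double bond, C5-O3 rises to a double bond, and N8-C5 goes from triple to double. The reacting atoms make a ring of six: C1, O3, C5, N8, C6 and C4. The changed group sits on a ring atom, C4, the middle carbon of the allyl unit, bonded to C1 and C6 throughout. Each product is an allylic isocyanate, with N8 on C6 and the group still on C4.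

The numbers compared are barriers at B3LYP-D3(BJ)/def2-SVP in the gas phase; the two barriers have the same kind of zero: the reactant at its lowest located minimum; no lower barrier is named where the two lie within 1.0 kcal/mol; one set of geometries, from B3LYP-D3(BJ)/def2-SVP, serves both kinds of energy, and the harmonic frequencies come from there too; a free energy here means 298.15 K and an ideal gas at 1 atm for every molecule.

In electronic energy the barrier is 18.9 kcal/mol for the methoxycarbonyloxy member and 17.8 kcal/mol for the trimethylsiloxy member: the two lie 1.1 kcal/mol apart, and the trimethylsiloxy member has the lower barrier.

The methoxycarbonyloxy member comes to a barrier of 17.2 kcal/mol in free energy, the trimethylsiloxy member to one of 17.4 kcal/mol; the gap, 0.2 kcal/mol, is too close to call.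

The barriers move by -1.7 kcal/mol for the methoxycarbonyloxy member and by -0.4 kcal/mol for the trimethylsiloxy member between electronic energy and free energy; the gap, the trimethylsiloxy member's barrier less the methoxycarbonyloxy member's, goes from -1.1 kcal/mol to +0.2 kcal/mol: a move of 1.3 kcal/mol.

For the 212 pairs counted in this class, which 155 reactions make up, the median size of a barrier's move is 0.6 kcal/mol, that of a gap's move 0.4 kcal/mol; 1.1 kcal/mol or less is the move of eight gaps in ten; taken over the 144 pairs whose gap is called in electronic energy: the same order in free energy in 127, the other order in none, too close to call in 17; this pair is among those counted.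

As for a further pair of this class, the gap in electronic energy stands for the gap in free energy, give or take 1.1 kcal/mol in eight cases of ten; a barrier by itself moves by 0.6 kcal/mol in the median, more than a gap (0.4 kcal/mol) but less than twice as far; none of these numbers says how accurate the harmonic treatment is.

For this pair the gap's move is 1.3 kcal/mol: beyond the 1.1 kcal/mol that covers eight cases of ten; the pair's order, called in electronic energy, comes too close to call in free energy.

How often such an estimate holds was counted on some computed cases of the class; for further cases it may hold less often.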